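Let's start with the drawing: `CC(C)[C:9]#[N+:8][O-:4].CO[C:5]#[CH:1]>>CO[c:5]1[c:9](C(C)C)[n:8][o:4][cH:1]1`. On C9, the carbon of the nitrile oxide, you see an isopropyl group. On C5, in the alkyne, you see a methoxy group, and C1 carries a hydrogen. Now make one change: `[O-:4][N+:8]#[C:9]c1cccc(F)c1` puts a 3-fluorophenyl group on C9 in place of the isopropyl group. Where does that change sit? Right on a reacting atom. Two bonds form, C9-C5 and O4-C1, so the product holds a ring of five atoms.

What would you expect before any calculation? The forecaster reasoned that the methoxy group would make the alkyne electron-rich at C1 and leave the nitrile oxide as the acceptor. An aryl ring on C9 should lower the accepting orbital of the nitrile oxide, and the fluorine should lower it further. The isopropyl group should raise that orbital, and its methyl groups should also get in the way of C9-C5 as it forms. The forecaster thought that conjugation lost on bending the aryl dipole would trim this advantage and leave it standing. The forecaster concluded that the 3-fluorophenyl member would have the lower barrier. It also guessed a size for the gap.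

Unless something else is named, an energy here is an electronic energy at ωB97M-V/def2-TZVP on geometries from B3LYP-D3(BJ)/def2-SVP in the gas phase and a barrier is counted from the separated molecules. So which member has the lower barrier? The blind forecast that the 3-fluorophenyl member would have the lower barrier does not hold: the barrier in electronic energy above the separated molecules at ωB97M-V/def2-TZVP//B3LYP-D3(BJ)/def2-SVP in the gas phase for the 3-fluorophenyl member, 15.8 kcal/mol, is higher than that for the isopropyl member, 14.6 kcal/mol. The blind forecast of 2.0 kcal/mol for the gap by which the 3-fluorophenyl member would lie below the other, both barriers taken in electronic energy above the separated molecules at ωB97M-V/def2-TZVP//B3LYP-D3(BJ)/def2-SVP in the gas phase, came out 3.2 kcal/mol too large. Going from one group on C9 to the other, the barrier in electronic energy above the separated molecules at ωB97M-V/def2-TZVP//B3LYP-D3(BJ)/def2-SVP in the gas phase of the 3-fluorophenyl member lies 1.2 kcal/mol above that of the isopropyl member.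

Now to the transition states, one member beside the other. The charges are IAO charges and the bond orders are of Wiberg's kind, in the IAO basis, at B3LYP-D3(BJ)/def2-SVP. Where on the path do they sit? The transition state is early in both members. How far have the two forming bonds come, and what do their carbons carry? The two members are about the same in the mean share of their change in bond order that the two forming bonds have made, the charge on C9, the charge on C5, the charge on C1 and the synchronicity, all at the transition state. That leaves the oxygen end of O4-C1, and there the charge on O4 at the transition state of the isopropyl member, -0.32 e, is more negative than that at the transition state of the 3-fluorophenyl member, -0.28 e.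

Where does the step end, once the ring is closed? The reaction energy in electronic energy between the separate, relaxed molecules of the two sides at ωB97M-V/def2-TZVP//B3LYP-D3(BJ)/def2-SVP in the gas phase for the isopropyl member, -87.4 kcal/mol, and that for the 3-fluorophenyl member, -87.9 kcal/mol, are about the same.

One last look at the barrier, with the method behind the geometries: the barrier in electronic energy above the separated molecules at B3LYP-D3(BJ)/def2-SVP in the gas phase for the isopropyl member, 9.8 kcal/mol, is lower than that for the 3-fluorophenyl member, 11.1 kcal/mol.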